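The forecaster thought first of the sulfur atom that sits between two saturated carbons in a ring. The step as drawn is `C[C:8]1=[CH:3][CH2:10][S:9](=O)(=O)[CH2:4][CH:1]=[C:6]1c1cccc(F)c1>>C/[C:8]([CH:3]=[CH2:10])=[C:6](\c1cccc(F)c1)[CH:1]=[CH2:4].O=[S:9]=O`. The reactant is a seven-membered ring of one sulfur atom and six carbons. In it S9 is bonded to the methylene carbons C10 and C4, and C3-C8 and C1-C6 are the two double bonds. C8 carries a methyl group and C6 a fluorophenyl group. Reading from left to right, C10-S9 and C4-S9 break. On one side C10-C3 rises to a double bond while C3-C8 drops to a single bond. On the other side C1-C4 rises to a double bond while C1-C6 drops to a single bond. C8-C6 rises to a double bond in the middle of the chain.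

As drawn, from left to right, this step is a cheletropic loss of sulfur dioxide from a 2,7-dihydrothiepine 1,1-dioxide to a hexa-1,3,5-triene whose middle double bond is cis along the chain.

In the triene that forms, the chain runs cis through the middle double bond, so the two other groups on that bond, one of them a methyl group, stand cis to each other; whether the bond is labelled E or Z depends only on the priority ranks of its groups.

The forecaster mistakenly pictured the electrons of both breaking bonds flowing into the carbon framework, when in fact one of the two pairs leaves as the lone pair on sulfur. The forecaster, miscounting what is really an eight-electron step, reasoned that a six-electron pericyclic array would be allowed and that opening the ring would bring relief. The forecaster concluded that sulfur dioxide would leave readily, and it inferred a figure for the barrier from that. The forecaster judged that the methyl and fluorophenyl groups were too remote to make the two carbon-sulfur bonds break very differently. The forecaster expected a small asymmetry, and it guessed that C4-S9 would be slightly longer than C10-S9 because conjugation with the aryl ring should help that end along. The forecaster concluded that the transition state would be central.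

The geometry comes next. In the calculation the reactant has a C10-S9 distance of 1.85 Å at the reactant end of the path and a C4-S9 distance of 1.85 Å. Following the path to its saddle point, the calculation locates a C10-S9 distance of 2.34 Å at the transition state, and the forecast of 2.28 Å for C10-S9 came out 0.06 Å too short, which counts as a hit. The partner bond comes with a C4-S9 distance of 2.49 Å, and the forecast of 2.34 Å for C4-S9 came out 0.15 Å too short, which counts as a hit. The path runs in one stage.

The electronic picture of that structure needs its terms. Bond orders are Wiberg bond orders in the IAO basis and charges are IAO charges, at B3LYP-D3(BJ)/def2-SVP. The two breaking bonds stand at a C10-S9 bond order of 0.28 at the transition state and a C4-S9 bond order of 0.20. C10-S9 has covered 62% of the way to its product bond order, and C4-S9 has covered 76% of the way to its product bond order. The two breaking bonds have made 69% of their change in bond order on average, with a synchronicity of 0.90 at the transition state. As to the position of the saddle point along the path, the blind forecast that the transition state would be central does not hold: the saddle point is late.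

The carbon chain can be read at the same point. The computed structure carries a C10-C3 bond order of 1.50 at the transition state, a C1-C4 bond order of 1.59 and a C8-C6 bond order of 1.42. Beside these stand a C3-C8 bond order of 1.32 and a C6-C1 bond order of 1.27. The charge on the departing sulfur goes from 1.90 e on S9 at the reactant end of the path to 1.46 e on S9 at the transition state. At one carbon end the values are -0.44 e on C10 at the reactant end of the path and -0.33 e on C10 at the transition state. At the other carbon end they are -0.44 e on C4 at the reactant end of the path and -0.31 e on C4 at the transition state.

The energies remain. Energies are given in free energy (harmonic, 1 atm) at ωB97M-V/def2-TZVP//B3LYP-D3(BJ)/def2-SVP in the gas phase, unless something else is named, and a barrier is counted from the minimum at the reactant end of the path. For the whole step the calculation has a 17.8 kcal/mol reaction energy in free energy (harmonic, 1 atm) between the minima at the two ends of the path at ωB97M-V/def2-TZVP//B3LYP-D3(BJ)/def2-SVP in the gas phase. Going from the gas phase to the SMD (solvation model based on density) continuum model of acetonitrile at B3LYP-D3(BJ)/def2-SVP, in electronic energy, raises the barrier, counted from the reactant at its lowest located minimum, by 1.2 kcal/mol. Going from the gas phase to the SMD (solvation model based on density) continuum model of toluene at B3LYP-D3(BJ)/def2-SVP, in electronic energy, moves the barrier, counted from the reactant at its lowest located minimum, by 0.4 kcal/mol, which counts as about the same. In the calculation, keeping the structures of the saddle point and of the minima on both sides as B3LYP-D3(BJ)/def2-SVP gave them, the barrier in free energy (harmonic, 1 atm) above the minimum at the reactant end of the path in the gas phase is 18.1 kcal/mol at B3LYP-D3(BJ)/def2-SVP, 20.4 kcal/mol at B3LYP-D3(BJ)/6-31G(d), 32.1 kcal/mol at M06-2X/def2-TZVP, 29.5 kcal/mol at ωB97X-D/6-311+G(d,p) and 35.1 kcal/mol at ωB97M-V/def2-TZVP. The blind forecast of 27.0 kcal/mol for the barrier in free energy (harmonic, 1 atm) above the minimum at the reactant end of the path at ωB97M-V/def2-TZVP//B3LYP-D3(BJ)/def2-SVP in the gas phase came out 8.1 kcal/mol too low.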